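The bonds at stake in `C/C(C1CCC1)=[C:6]1\[CH2:5][C:8](=O)[O:7]1>>CC(C1CCC1)=[C:6]=[CH2:5].O=[C:8]=[O:7]` are C5-C8, O7-C6, C5-C6 and C8-O7. As drawn, from left to right, this step is a loss of carbon dioxide from a 4-alkylidene beta-lactone to an allene.

The reactant, `C/C(=[C:6]1\[CH2:5][C:8](=O)[O:7]1)C1CCC1`, holds a ring of four atoms, running C5, C6, O7, C8 and back to C5. C5 is a methylene carbon, the one ring atom that bears hydrogen, and it links C6 to C8. C8 is the carbonyl carbon of the lactone: it carries an oxygen outside the ring by a double bond and is joined to the ring oxygen O7 by a single bond. O7 links C8 to C6. C6 bears no hydrogen; beyond its two ring bonds it has a double bond to a carbon outside the ring. That alkene carbon bears a methyl group and a cyclobutyl group, and neither group has a bond on the list of those that change.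

Two bonds break, and both are ring bonds: C5-C8 and O7-C6. They stand on opposite edges of the ring, so the ring comes apart into two fragments, each holding one of the two remaining ring bonds. C5-C6 rises to a double bond in `[CH2:5]=[C:6]=C(C)C1CCC1`, where C6 carries two double bonds and C5 is a methylene end. C8-O7 rises to a double bond in `O=[C:8]=[O:7]`, where C8 bears two oxygens and nothing else.

The geometries come from B3LYP-D3(BJ)/def2-SVP; the barriers, electronic energies in the gas phase, count from the reactant at its lowest located minimum. -0.9 kcal/mol: by so much this step's barrier moves from M06-2X/def2-TZVP, 49.6 kcal/mol, to ωB97M-V/def2-TZVP, 48.7 kcal/mol. Of its class 39 steps are computed alike: for them that move has a median of -1.1 kcal/mol, and eight of ten lie between -1.4 kcal/mol and -0.8 kcal/mol: this step lies inside that span. A next step of this class computed alike: its barrier at M06-2X/def2-TZVP plus the class's median, give or take 0.3 kcal/mol, is what to expect at ωB97M-V/def2-TZVP: it held in eight of ten or more of these steps. On this step itself 49.6 kcal/mol with the median added gives 48.5 kcal/mol, 0.2 kcal/mol from the 48.7 kcal/mol at ωB97M-V/def2-TZVP: within that allowance; taken as it is, the barrier at M06-2X/def2-TZVP misses that at ωB97M-V/def2-TZVP by 0.9 kcal/mol; this step is one of the 39 steps counted.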